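Which bonds change in the step `CNC(=O)[C:6](/[CH:5]=[CH:2]\[CH:8]=[CH2:7])=[CH2:1]>>CNC(=O)[C:6]1=[CH:5][CH:2]=[CH:8][CH2:7][CH2:1]1`, and between which labelled atoms?

On the reacting atoms the reactant carries one substituent: C6 bears the carbonyl carbon of a secondary amide, whose nitrogen holds one methyl group and one hydrogen. C6 has no hydrogen of its own. Its neighbours in the chain are C1, a methylene end with two hydrogens, and C5, which bears one hydrogen. C2 and C8 bear one hydrogen each, and C7 is the other methylene end. The reactant is an open chain of six carbons, running C1, C6, C5, C2, C8, C7, with double bonds drawn at C6-C1, C2-C5 and C7-C8 and single bonds drawn at C5-C6 and C8-C2. The double bond C2-C5 is drawn cis, with C6 and C8 as its chain substituents. The amide group stands outside the chain of reacting atoms, and its own bonds stay as drawn.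

As drawn, from left to right, this step is a 6 pi electrocyclic ring closure.

The new bond C7-C1 forms between the two methylene ends. C6-C1 drops to a single bond, and so do C2-C5 and C7-C8. C5-C6 rises to a double bond, and C8-C2 rises to a double bond. The product has a six-membered carbon ring, closed by the new bond, in which C1 and C7 are neighbouring methylene groups. The amide group now stands on C6, a ring carbon of the double bond C5-C6.

Geometries from B3LYP-D3(BJ)/def2-SVP; on them electronic energies in the gas phase, barriers from the reactant at its lowest located minimum.

The barrier of this step: 28.2 kcal/mol at M06-2X/def2-TZVP; 28.3 kcal/mol at ωB97M-V/def2-TZVP; the move, +0.1 kcal/mol.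

That move has a median of -0.4 kcal/mol in its class (171 steps computed alike) and runs from -1.0 kcal/mol to +0.2 kcal/mol in eight of ten: this step lies inside that span.

A small median move, -0.4 kcal/mol: on a next step of this class computed alike allow for 0.6 kcal/mol around the barrier at M06-2X/def2-TZVP with the median added: so near the sum came to the barrier at ωB97M-V/def2-TZVP in eight of ten or more of these steps.

Held against this step: the sum, 27.8 kcal/mol, lies 0.5 kcal/mol from the barrier at ωB97M-V/def2-TZVP, 28.3 kcal/mol: inside the allowance.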